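On the board stands the hydroxymethyl member, `c1ccc([N-:5][N+:6]#[CH:4])cc1.C[C:8]#[C:3]CO>>C[c:8]1[cH:4][n:6][n:5](-c2ccccc2)[c:3]1CO`, and the bonds to be made are C4-C8 and N5-C3. Each of them joins one molecule to the other. On the left we have `[CH:4]#[N+:6][N-:5]c1ccccc1`, a chain of C4, N6 and N5, with one hydrogen on C4, a phenyl group on N5, a formal positive charge on N6 and a formal negative charge on N5. On the right we have `C[C:8]#[C:3]CO`, whose triple bond runs from C8 to C3, with a methyl group on C8. In the product, `C[c:8]1[cH:4][n:6][n:5](-c2ccccc2)[c:3]1CO`, the atoms C4, N6, N5, C3 and C8 make up a ring of five atoms. Nothing leaves: every atom of the two molecules stands in the product. C8-C3 and C4-N6 are triple bonds as drawn at the start and ring bonds at the end.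

Now we vary one place. The group on C3 changes from member to member, and C3 is one end of the new bond N5-C3. C8, at the other end of the triple bond, keeps its methyl group throughout. Beside the hydroxymethyl partner we write `C[C:8]#[C:3]C(F)(F)F`, the trifluoromethyl member, then `C[C:8]#[C:3]SC`, the methylthio member, and `C[C:8]#[C:3]Br`, the bromo member. Sorted by the atom that C3 holds on to, the board has three columns. In the hydroxymethyl and trifluoromethyl members that atom is a carbon, with an oxygen and two hydrogens on it in one case and three fluorines in the other. In the methylthio member it is a sulfur, which carries a methyl group of its own. In the bromo member it is a bromine, with nothing further attached. The phenyl group on N5 and the hydrogen on C4 stand in all four.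

That leaves us with questions. How high is the climb for each member? And which other quantity at the transition state moves from member to member along with it?

To talk about energies we need our convention: here the level is ωB97M-V/def2-TZVP//B3LYP-D3(BJ)/def2-SVP in the gas phase, energies are told in electronic energy and a barrier is measured from the separated molecules, save where something else is named. Let us put the four climbs on the board. In rising order of the barrier in electronic energy above the separated molecules at ωB97M-V/def2-TZVP//B3LYP-D3(BJ)/def2-SVP in the gas phase: the hydroxymethyl member, 6.5 kcal/mol; the trifluoromethyl member, 8.0 kcal/mol; the methylthio member, 9.4 kcal/mol; the bromo member, 10.9 kcal/mol. Written as one figure, that is a range of 4.4 kcal/mol between the lowest and the highest value of the barrier in electronic energy above the separated molecules at ωB97M-V/def2-TZVP//B3LYP-D3(BJ)/def2-SVP in the gas phase in the series. Alongside it we note a range of 8.0 kcal/mol between the lowest and the highest value of the barrier in electronic energy above the separated molecules at B3LYP-D3(BJ)/def2-SVP in the gas phase in the series.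

Now we look at the saddle points themselves, and a second convention comes in: the charges are IAO charges and the bond orders are of Wiberg's kind, in the IAO basis, at B3LYP-D3(BJ)/def2-SVP. Where on the path do we stand? The transition state is early in all four members. Take the new bond at the methyl end of the triple bond. In rising order of the length of C4-C8 at the transition state: the hydroxymethyl member, 2.18 Å; the methylthio member, 2.23 Å; the trifluoromethyl member, 2.29 Å, and the bromo member, 2.32 Å, about the same. Now the new bond at the end that bears the varied group. In rising order of the length of N5-C3 at the transition state: the trifluoromethyl member, 2.48 Å; the bromo member, 2.53 Å; the methylthio member, 2.62 Å; the hydroxymethyl member, 2.70 Å. Does the N5-C3 distance go along with the barrier here? Among the four members, in four of the six pairs that differ in both, the lower barrier in electronic energy above the separated molecules at ωB97M-V/def2-TZVP//B3LYP-D3(BJ)/def2-SVP in the gas phase goes with the longer N5-C3 distance at the transition state, in the other two with the shorter: the two do not go one way together. We turn to the trifluoromethyl and bromo members on their own. How far has each new bond come in these two? At the transition state of the trifluoromethyl member, C4-C8 and N5-C3 are about equally far along, and at the transition state of the bromo member, C4-C8 and N5-C3 are about equally far along.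

Now the charges, atom by atom, around the forming ring. C4 carries its one hydrogen in every member. In rising order of the charge on C4 at the transition state: the trifluoromethyl member, -0.15 e, and the bromo member, -0.14 e, and the methylthio member, -0.13 e, about the same; the hydroxymethyl member, -0.10 e. N5 holds the phenyl group. In rising order of the charge on N5 at the transition state: the hydroxymethyl member, -0.22 e; the methylthio member, -0.19 e, and the bromo member, -0.18 e, and the trifluoromethyl member, -0.17 e, about the same. C8 holds the methyl group. In rising order of the charge on C8 at the transition state: the methylthio member, -0.08 e; the bromo member, -0.05 e, and the hydroxymethyl member, -0.05 e, about the same; the trifluoromethyl member, 0.01 e. That leaves C3, the atom that bears the varied group. In rising order of the charge on C3 at the transition state: the methylthio member, -0.23 e, and the bromo member, -0.21 e, about the same; the trifluoromethyl member, -0.13 e; the hydroxymethyl member, -0.04 e. Does the charge on C3 go along with the barrier here? Among the four members, in every pair that differs in both, the lower barrier in electronic energy above the separated molecules at ωB97M-V/def2-TZVP//B3LYP-D3(BJ)/def2-SVP in the gas phase goes with the less negative charge on C3 at the transition state; in one further pair the barrier differs though that charge does not.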